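Three bonds change in `C[S@:4]([CH2:5][CH3:6])=[N:2]S(=O)(=O)c1ccc(Cl)cc1>>[CH2:6]=[CH2:5].C[S:4][NH:2]S(=O)(=O)c1ccc(Cl)cc1`: H6-N2 has to be made, and H6-C6 and C5-S4 have to be broken. The step drawn here, read from left to right, is a syn elimination of a sulfilimine over five centres, the nitrogen taking the beta hydrogen, giving an alkene and a sulfenamide. The reactant is a neutral molecule built around S4, a sulfur drawn with a defined configuration. S4 carries a methyl group, an ethyl group attached through its methylene carbon C5, and N2, to which it is drawn with a double bond. The other substituent on N2 is a sulfonyl group, whose sulfur bears two oxygens and a benzene ring with a chlorine para to the point of attachment. N2 bears no hydrogen in the reactant. C6 is the terminal methyl carbon of the ethyl group, and H6 is one of its three hydrogens. Along the bonds as drawn, the reacting atoms run N2, S4, C5, C6, H6, so the two ends of this chain are the nitrogen and the hydrogen that it receives. H6 passes from C6 to N2, and the loss of C5-S4 separates the two-carbon unit from the sulfur. C6-C5 rises to a double bond in ethene, `[CH2:6]=[CH2:5]`. The second product, `C[S:4][NH:2]S(=O)(=O)c1ccc(Cl)cc1`, has the new H6-N2 bond, and S4 now bears N2 through a bond drawn single.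

The geometries come from B3LYP-D3(BJ)/def2-SVP; the barriers, electronic energies in the gas phase, count from the reactant at its lowest located minimum. This step's barrier reads 23.1 kcal/mol at B3LYP/def2-SVP and 23.0 kcal/mol at B3LYP-D3(BJ)/def2-SVP, a move by -0.1 kcal/mol. Computed alike, 95 steps of its class show a median move of 0.0 kcal/mol; between -0.8 kcal/mol and +0.8 kcal/mol fall eight of ten moves: this step lies inside that span. A small median move, 0.0 kcal/mol: the allowance is what to mind; the B3LYP-D3(BJ)/def2-SVP barrier of a next step computed alike is estimated from its B3LYP/def2-SVP barrier by adding the class's median, and 0.8 kcal/mol is the allowance: it held in eight of ten or more of these steps. By themselves this step's two barriers differ by 0.1 kcal/mol; adding the median gives 23.1 kcal/mol and leaves 0.1 kcal/mol: within the allowance. This step is itself among the 95 steps counted. On the same geometries the more reliable ωB97M-V/def2-TZVP gives this step a barrier of 35.4 kcal/mol.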